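The reaction as drawn is `C[C:7]#[N+:3][N-:1]/[C:2](C)=[N:8]/c1cccnc1>>C[c:7]1[n:3][n:1][c:2](C)[n:8]1-c1cccnc1`. The step drawn here, read from left to right, is a ring closure of an N-imidoyl nitrile imine to a 4H-1,2,4-triazole.

In the reactant, a methyl group sits on C7, and C7 is triple-bonded to N3. N3 carries the formal positive charge and is singly bonded to N1, which carries the formal negative charge. N1 is singly bonded to C2, which bears the other methyl group and is double-bonded to N8. N8, an imine nitrogen, carries a pyridyl ring, attached through the ring carbon beta to the pyridine nitrogen. C7 and N8 are the two ends of this open chain of five atoms. C7-N8 forms as the one new bond of the step and closes a five-membered ring. In the same step, C7-N3 drops to a double bond, C2-N8 drops to a single bond, and N1-C2 rises to a double bond. The formal charges on N3 and N1 are absent from the product. C7 now bears its methyl group, N3 and N8, while N8 is bonded to C2, C7 and the pyridyl carbon.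

One level throughout, B3LYP-D3(BJ)/def2-SVP, geometries and harmonic frequencies included; 298.15 K, an ideal gas at 1 atm; in this class one molecule passes through the saddle point; each barrier is taken from the reactant at its lowest located minimum. To reach a free energy of activation the electronic barrier is corrected for zero-point energy, for thermal enthalpy and, through minus the temperature times its change, for entropy. This step's barrier is 5.3 kcal/mol in electronic energy and 5.7 kcal/mol in free energy: a correction of +0.4 kcal/mol. A lone molecule gives up neither its translation nor much of its rotation on the way up, so the entropy term stays small: +1.4 kcal/mol. In the 33 steps counted for this class the median correction is +0.7 kcal/mol, four in five from +0.4 kcal/mol to +1.2 kcal/mol; this step's correction lies at the lower end of that range. A margin of 0.5 kcal/mol around the electronic barrier plus 0.7 kcal/mol took in at least four in five of these steps: keep it for a further step. 5.3 kcal/mol plus 0.7 kcal/mol makes 6.0 kcal/mol; computed: 5.7 kcal/mol; the gap, 0.3 kcal/mol, lies inside the margin.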